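I look at the drawing before anything else. Here is one member of the set, the dimethoxyboryl one: `Fc1ccc([C:4]#[N+:8][CH2-:6])cc1.COB(OC)[C:9]#[CH:5]>>COB(OC)[C:9]1=[CH:5][CH2:6][N:8]=[C:4]1c1ccc(F)cc1`. I read the left-hand partner, `[CH2-:6][N+:8]#[C:4]c1ccc(F)cc1`, from its methylene end. C6 is that end, and it carries a formal negative charge. C6 is bound to N8, which carries a formal positive charge. N8 is triple-bonded to C4, and C4 bears a 4-fluorophenyl ring. This partner is the same in all five members.

The other partner is a terminal alkyne. C9 and C5 share the triple bond. C5 carries one hydrogen in every member, and C9 carries the group that varies. I commit to the bonds now. Two bonds form in the same step: the new bond C4-C9 and the new bond C6-C5. The drawn product holds a five-membered ring with one nitrogen in it. Going round that ring I meet C4, C9, C5, C6 and N8. C9-C5 and C4-N8 are both drawn double in the product. The varied group therefore sits right on a reacting atom, and it ends up on the ring carbon next to C4.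

What differs? I go through the alkynes. In `[CH:5]#[C:9]B(OC)OC`, the dimethoxyboryl member, boron is bound directly to C9, and two methoxy groups sit on the boron. In `[CH:5]#[C:9]c1cccs1`, the 2-thienyl member, C9 is bound to a ring carbon next to sulfur. In `[CH:5]#[C:9]c1ccccn1`, the 2-pyridyl member, C9 is bound to a ring carbon next to nitrogen. In `[CH:5]#[C:9]c1ccc(F)cc1`, the 4-fluorophenyl member, C9 is bound to a ring carbon opposite the fluorine. In `[CH:5]#[C:9]C(C)C`, the isopropyl member, C9 is bound to a saturated carbon with two methyl groups on it. I sort them by the atom on C9. Three members put a ring carbon there, one puts boron there, and one puts a saturated carbon there.

Next comes a forecast made from these drawings alone. The forecaster reasoned that the filled orbital of this electron-rich dipole would interact with the empty orbital of the alkyne. The barrier should fall as the group on C9 lowers that empty orbital, and it should rise as the group raises it. The forecaster expected that the dimethoxyboryl member would come lowest, with the empty p orbital on boron pulling the alkyne's empty orbital down strongly. The forecaster judged that the 2-pyridyl member would come next, with its ring withdrawing density through the nitrogen. The forecaster thought that the 4-fluorophenyl member should sit a little above that, with a fluorine that would withdraw only mildly. The forecaster reasoned that the 2-thienyl ring would push density toward the alkyne and rank higher still. The forecaster expected that the isopropyl member would have the highest barrier, with a plain alkyl donor and no conjugation at all.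

I need energies now. Unless something else is named, barriers are counted from the separated molecules and given in electronic energy, in the gas phase, at ωB97M-V/def2-TZVP//B3LYP-D3(BJ)/def2-SVP. On to the five barriers. The blind forecast that the barriers would rise in the order the dimethoxyboryl member, the 2-pyridyl member, the 4-fluorophenyl member, the 2-thienyl member and the isopropyl member holds as far as the calculation tells them apart: in rising order of the barrier in electronic energy above the separated molecules at ωB97M-V/def2-TZVP//B3LYP-D3(BJ)/def2-SVP in the gas phase: the dimethoxyboryl member, 1.3 kcal/mol; the 2-thienyl member, 6.5 kcal/mol, and the 4-fluorophenyl member, 6.6 kcal/mol, and the 2-pyridyl member, 6.8 kcal/mol, about the same; the isopropyl member, 8.7 kcal/mol. That makes a range of 7.4 kcal/mol between the lowest and the highest value of the barrier in electronic energy above the separated molecules at ωB97M-V/def2-TZVP//B3LYP-D3(BJ)/def2-SVP in the gas phase in the series.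

Now the transition states. By bond order is meant the Wiberg bond order in the IAO basis, by charge the IAO charge, at B3LYP-D3(BJ)/def2-SVP. The transition state is early in all five members. I read the distances off the optimised structures. They show lengths of 2.65 Å for C4-C9 and 2.25 Å for C6-C5 at the transition state of the dimethoxyboryl member and lengths of 2.55 Å for C4-C9 and 2.40 Å for C6-C5 at the transition state of the 2-thienyl member. Next stand lengths of 2.53 Å for C4-C9 and 2.43 Å for C6-C5 at the transition state of the 2-pyridyl member and lengths of 2.55 Å for C4-C9 and 2.38 Å for C6-C5 at the transition state of the 4-fluorophenyl member. There remains lengths of 2.51 Å for C4-C9 and 2.42 Å for C6-C5 at the transition state of the isopropyl member. At the transition state of the isopropyl member, C6-C5 and C4-C9 are about equally far along.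

Does the C4-C9 distance at the transition state go along with the barrier?
Among the five members, in every pair that differs in both, the lower barrier in electronic energy above the separated molecules at ωB97M-V/def2-TZVP//B3LYP-D3(BJ)/def2-SVP in the gas phase goes with the longer C4-C9 distance at the transition state; in one further pair the barrier differs though that distance does not.
I turn to the other new bond.
Does the C6-C5 distance at the transition state go along with the barrier?
Among the five members, in every pair that differs in both, the lower barrier in electronic energy above the separated molecules at ωB97M-V/def2-TZVP//B3LYP-D3(BJ)/def2-SVP in the gas phase goes with the shorter C6-C5 distance at the transition state; in two further pairs the barrier differs though that distance does not.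
Charges are next.

C9 bears the varied group, and I start there. In rising order of the charge on C9 at the transition state: the dimethoxyboryl member, -0.15 e; the 2-pyridyl member, -0.06 e, and the 2-thienyl member, -0.06 e, and the 4-fluorophenyl member, -0.05 e, and the isopropyl member, -0.05 e, about the same. Across the triple bond sits C5. In rising order of the charge on C5 at the transition state: the isopropyl member, -0.27 e; the 4-fluorophenyl member, -0.24 e, and the 2-pyridyl member, -0.23 e, and the 2-thienyl member, -0.23 e, and the dimethoxyboryl member, -0.22 e, about the same. C4 is the atom of the other partner that meets C9. In rising order of the charge on C4 at the transition state: the isopropyl member, 0.00 e; the 4-fluorophenyl member, 0.03 e, and the 2-thienyl member, 0.04 e, and the dimethoxyboryl member, 0.04 e, about the same; the 2-pyridyl member, 0.10 e.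

One quantity is left: the reaction energy from the separate molecules to the drawn ring. In rising order of the reaction energy in electronic energy between the separate, relaxed molecules of the two sides at ωB97M-V/def2-TZVP//B3LYP-D3(BJ)/def2-SVP in the gas phase: the 2-pyridyl member, -96.7 kcal/mol; the 2-thienyl member, -95.2 kcal/mol, and the 4-fluorophenyl member, -94.8 kcal/mol, about the same; the isopropyl member, -93.7 kcal/mol; the dimethoxyboryl member, -91.0 kcal/mol.
Does the reaction energy go along with the barrier?
Among the five members, in four of the seven pairs that differ in both, the lower barrier in electronic energy above the separated molecules at ωB97M-V/def2-TZVP//B3LYP-D3(BJ)/def2-SVP in the gas phase goes with the higher reaction energy between the separate, relaxed molecules of the two sides, in the other three with the lower: the two do not go one way together.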